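`C[C@]1(C2CC2)C[C@H:9]2[CH:2]=[N:1][C@:3]1(C)[N:8]=[N:7]2`

C3 carries a methyl group, and its carbon neighbour outside the reacting set is a quaternary centre with a second methyl group and a cyclopropyl group on it. C9 carries one hydrogen and is bonded to a methylene group, which in turn is bonded to that quaternary centre. C2 also carries one hydrogen and is bonded to C9. Those are all the groups around the reacting atoms of `C[C@:3]12[N:1]=[CH:2][C@H:9](C[C@]1(C)C1CC1)[N:7]=[N:8]2`.

C3 and C9 are the two bridgeheads of a bicyclic skeleton, linked by three bridges of two atoms each. The first bridge is the quaternary centre and the methylene group. The second is N1 and C2, joined by a double bond. The third is N8 and N7, also joined by a double bond.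

The reaction removes this third bridge as `[N:7]#[N:8]`. Two bonds break, C3-N8 and N7-C9. C3-N1 rises to a double bond, C9-C2 rises to a double bond, and C2-N1 drops to a single bond. N8-N7 ends as the triple bond of the departing molecule. The product `CC1=NC=CC[C@]1(C)C1CC1` is a six-membered ring holding one nitrogen atom.

That leaves three questions for a synthetic chemist. Where along the path does the transition state lie? How high is the barrier? And do C3-N8 and N7-C9 break together, or does one go ahead of the other?

For everything below, the level is B3LYP-D3(BJ)/def2-SVP in the gas phase and the energies are given in electronic energy, unless something else is named; a barrier is counted from the minimum at the reactant end of the path. Bonds get a number as well: bond orders are Wiberg bond orders in the IAO basis.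

Take the place of the transition state: the transition state comes at 26% of the stretch of the path in which the bonds change, and judged by how far the bond changes have come, the transition state is early.

Now to the molecule itself. What is left of the two bonds to the nitrogen bridge, C3-N8 and N7-C9? 26% into the stretch of the path in which the bonds change, the electronic energy at B3LYP-D3(BJ)/def2-SVP in the gas phase stands at 6.9 kcal/mol above the minimum at the reactant end of the path; C3-N8 is 1.80 Å long (bond order 0.58), N7-C9 is 1.83 Å long (0.57).

The height of the climb comes next. This step has a barrier in electronic energy above the minimum at the reactant end of the path at B3LYP-D3(BJ)/def2-SVP in the gas phase that comes to 6.9 kcal/mol. Beside it stands a barrier in electronic energy above the minimum at the reactant end of the path at ωB97M-V/def2-TZVP//B3LYP-D3(BJ)/def2-SVP in the gas phase that comes to 10.1 kcal/mol.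

Back to the two breaking bonds and their timing. Along the path N7-C9 and C3-N8 change together. In numbers, C3-N8 reaches half of its change at 34% of the stretch of the path in which the bonds change, and N7-C9 reaches half of its change at 33% of that stretch.

The last place to look is close to the product end of the path, at what still links the departing nitrogen pair to the new ring. 96% into the stretch of the path in which the bonds change, the electronic energy at B3LYP-D3(BJ)/def2-SVP in the gas phase stands at 22.4 kcal/mol below the minimum at the reactant end of the path; C3-N8 is 2.42 Å long (bond order 0.06), N7-C9 is 2.55 Å long (0.05).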